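Student: Given only the drawn structures of this ring contraction, how high a barrier does one arrive at, what does the transition state look like, and how does that compare with the calculation?

The forecaster's first thought was that two sigma bonds would swap partners across one edge of the ring in a single motion. Let me set the structures down so that you can follow that thought. The reactant is `O=[C:1]1[NH:4]C[CH:6]1O`, a ring of four atoms in which the carbonyl carbon C1 is bonded both to the nitrogen N4 and to C6. C6 carries a hydroxyl group and the hydrogen H6. The product is `O=[CH:1][C:6]1(O)C[NH:4]1`, a ring of three atoms made of C6, N4 and a methylene carbon, with a formyl group and the hydroxyl group both standing on C6. To get from one to the other, C6-H6 breaks and C1-H6 forms, while N4-C1 breaks and C6-N4 forms. The reacting atoms C1, N4, C6 and H6 make up a ring of four atoms at the saddle point.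

Now the reasoning from the structures alone. The forecaster argued that such a four-centre exchange should be intrinsically costly. It reasoned that the shift of the hydrogen would be the cheaper part, and that the costly part would be stretching a strong amide bond while the nitrogen bridges across to C6. The forecaster judged that the product should lie above the reactant in energy, and that the hydroxyl group on C6 would give only limited help. From all this it expected a very high barrier. For the geometry, the forecaster pictured the hydrogen roughly midway between the two carbons, and it thought that the hydrogen should lean toward its destination C1. The nitrogen's bond to the carbonyl carbon was expected to be considerably stretched. The forecaster concluded that the transition state should look like the product.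

Let us go through what the optimised saddle point has, starting with the hydrogen. On its way to the carbonyl carbon it shows a C1-H6 distance of 1.19 Å at the transition state, set against a C1-H6 distance of 1.12 Å at the product end of the path. The blind forecast of 1.30 Å for C1-H6 at the transition state is 0.11 Å longer than the calculated value and counts as a hit. The bond that it leaves, C6-H6, starts from a C6-H6 distance of 1.11 Å at the reactant end of the path and stands at a C6-H6 distance of 1.89 Å at the transition state. The hydrogen thus lies further toward C1 than the roughly midway position that the forecaster pictured.

Next the nitrogen. The amide bond begins with an N4-C1 distance of 1.37 Å at the reactant end of the path, and the saddle point has an N4-C1 distance of 1.63 Å at the transition state. For this length, the forecast of 1.95 Å for N4-C1 is 0.32 Å longer than the calculated value. The new contact to C6 comes out as a C6-N4 distance of 2.08 Å, where the finished aziridine has a C6-N4 distance of 1.46 Å at the product end of the path.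

How far has each bond come? A word on the measure: the bond orders are of Wiberg's kind, in the IAO basis and the charges are IAO charges, at B3LYP-D3(BJ)/def2-SVP. For the pair of bonds to hydrogen, C6-H6 has made 86% of its change in bond order at the transition state, and C1-H6 has made 79% of its change in bond order. For the pair of bonds to nitrogen, N4-C1 has made 41% of its change in bond order, and C6-N4 has made 15% of its change in bond order. The motion at the saddle point belongs to a single imaginary frequency of 455i cm-1, and of the stretching of the four forming and breaking bonds in the imaginary mode, C6-H6 makes up 82%. Averaging is the way to place the saddle point on the path: on average the four forming and breaking bonds stand at 55% of their change in bond order at the transition state. On the look of the transition state, the blind forecast that the transition state would be late does not hold: this is a central transition state.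

What remains is the energy, and here a convention is needed: unless something else is named, an energy here is an electronic energy at ωB97M-V/def2-TZVP on geometries from B3LYP-D3(BJ)/def2-SVP in the gas phase, and a barrier is counted from the minimum at the reactant end of the path. Between the two ends the computation yields a reaction energy in electronic energy between the minima at the two ends of the path at ωB97M-V/def2-TZVP//B3LYP-D3(BJ)/def2-SVP in the gas phase that comes to 21.2 kcal/mol. Two other functionals can be asked on the same geometries. One returns a 77.0 kcal/mol barrier in electronic energy above the minimum at the reactant end of the path at B3LYP-D3(BJ)/def2-SVP in the gas phase. The other returns a 77.8 kcal/mol barrier in electronic energy above the minimum at the reactant end of the path at M06-2X/def2-TZVP//B3LYP-D3(BJ)/def2-SVP in the gas phase. The climb to the saddle point then comes out as a 76.6 kcal/mol barrier in electronic energy above the minimum at the reactant end of the path at ωB97M-V/def2-TZVP//B3LYP-D3(BJ)/def2-SVP in the gas phase. The blind forecast of 68.0 kcal/mol for the barrier in electronic energy above the minimum at the reactant end of the path at ωB97M-V/def2-TZVP//B3LYP-D3(BJ)/def2-SVP in the gas phase lies 8.6 kcal/mol under the calculated value.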